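Faced with `CCCC[S:8]C.C#C[CH2:5][Br:3]>>C#C[CH2:5][S@+:8](C)CCCC.[Br-:3]`, the forecaster pictured sulfur attacking C5 from the back side, and it expected bromide to depart in the same motion. The step drawn here, read from left to right, is a bimolecular alkylation of a sulfide by an alkyl halide to a sulfonium salt. Partner A is `CCCC[S:8]C`, which bears S8, and partner B is `C#C[CH2:5][Br:3]`, which bears Br3 and C5.

What can be read from the drawings alone? Partner A is neutral, and its sulfur holds a butyl group and a methyl group. Partner B has a terminal triple bond, and its bromine stands on the methylene carbon C5 beside that triple bond. On the right of the arrow sulfur bears a formal positive charge and bromine stands alone as an anion. S8-C5 forms and C5-Br3 breaks in the same step. That fixes what changes, yet three things remain unknown: how high the barrier is, how long the two bonds are at the saddle point, and where that saddle point lies between reactants and products. Each needs an answer of its own.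

The forecaster reasoned that the primary carbon and the good leaving group would favour the step. It thought the neighbouring triple bond would ease the saddle point. It also reasoned that a neutral sulfur would have to separate charge, and it expected that need to cost energy. The forecaster inferred a single figure for the barrier from these points. For the geometry the forecaster expected a carbon-bromine bond well past its normal length. It expected the sulfur-carbon bond to be still long compared with the product. The forecaster judged that the two bonds would have nearly equal fractional extensions, and it concluded that the transition state would be central.

Now the calculation. Does anything lie between the two ends? The path has a single stage. Charges are IAO charges and bond orders are Wiberg bond orders in the IAO basis, at B3LYP-D3(BJ)/ma-def2-SVP (with p functions on hydrogen).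

What length does the breaking bond reach? The path opens with C5-Br3 at 2.00 Å at the reactant end of the path, and then comes C5-Br3 at 2.56 Å at the transition state. The forecast of 2.45 Å for C5-Br3 came out 0.11 Å too short, which counts as a hit.

And the bond being made, seen from the other end? The path closes with S8-C5 at 1.85 Å at the product end of the path, and the optimised structure has S8-C5 at 2.58 Å at the transition state. The forecast of 2.45 Å for S8-C5 came out 0.13 Å too short, which counts as a hit.

What do the bond orders say at the same point? The calculation finds an S8-C5 bond order of 0.33 and a C5-Br3 bond order of 0.41. How much of the way to the products does that represent? S8-C5 has covered 35% of the way to its product bond order, and C5-Br3 has covered 56% of the way to its product bond order. At the transition state, S8-C5 is less advanced than C5-Br3. The two forming and breaking bonds have made 46% of their change in bond order on average at the transition state, alongside a synchronicity of 0.76 at the transition state. The blind forecast that the transition state would be central holds: this is a central transition state.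

How much charge has passed between the partners at that point? Partner A has given up 0.33 e of charge at the transition state, and partner B has taken up 0.33 e of charge at the transition state. Which atoms carry it? On S8 stands 0.03 e on S8 at the reactant end of the path, then 0.27 e on S8 at the transition state. C5 has -0.26 e on C5 at the reactant end of the path, then -0.17 e on C5 at the transition state. Br3 has -0.11 e on Br3 at the reactant end of the path, then -0.61 e on Br3 at the transition state.

Only the energies remain, and their footing has to be named. Barriers are counted from the complex of the two partners; unless something else is named they are given in electronic energy, in a conductor-like polarizable continuum model of acetonitrile, at ωB97M-V/def2-TZVP//B3LYP-D3(BJ)/ma-def2-SVP (with p functions on hydrogen); the geometries were optimised in that medium too. How do the two ends of the path compare? The path delivers a reaction energy of -11.9 kcal/mol in electronic energy between the minima at the two ends of the path at ωB97M-V/def2-TZVP//B3LYP-D3(BJ)/ma-def2-SVP (with p functions on hydrogen) in a conductor-like polarizable continuum model of acetonitrile. And the pass between them, the question that opened all this: how high is it? The climb comes out as a barrier of 18.7 kcal/mol in electronic energy above the complex of the two partners at ωB97M-V/def2-TZVP//B3LYP-D3(BJ)/ma-def2-SVP (with p functions on hydrogen) in a conductor-like polarizable continuum model of acetonitrile. The blind forecast of 20.0 kcal/mol for the barrier in electronic energy above the complex of the two partners at ωB97M-V/def2-TZVP//B3LYP-D3(BJ)/ma-def2-SVP (with p functions on hydrogen) in a conductor-like polarizable continuum model of acetonitrile came out 1.3 kcal/mol too high, which counts as a hit.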